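Let us put both molecules on the board as they stand at the reactant end of the path, with every bond still as drawn. On the left we have `Br[c:7]1o[cH:1][cH:3][cH:2]1`, a five-membered ring holding one oxygen, with bromine on C7. Going round the carbons from C7 we meet C2, then C3, then C1, and C1 is joined back to the ring oxygen. On the right we have `N/C(=[O+]\[B-](Cl)(Cl)Cl)[CH:9]=[CH2:5]`. Its alkene is C9 and C5: C5 is the methylene end, and C9 carries the amide carbon, whose oxygen is bound to the boron with its three chlorines.

The product is `N/C(=[O+]\[B-](Cl)(Cl)Cl)[C@@H:9]1[C@H:1]2O[C@:7](Br)([CH:2]=[CH:3]2)[CH2:5]1`. Reading it against the reactants, we see what has to happen. C7-C5 forms, and C1-C9 forms. In the ring, C7-C2 drops to a single bond, C3-C1 drops to a single bond, and C2-C3 rises to a double bond. In the other partner, C5-C9 drops to a single bond. The reacting atoms C7, C2, C3, C1, C9 and C5 make a ring of six atoms at the transition state, and the arrangement in the calculation is endo, with the acrylamide part s-cis and the boron anti.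

The two ends are unlike. C7 bears bromine and C1 bears hydrogen; C5 is a methylene end and C9 has the amide carbon on it. That leaves us with questions. Do the two new bonds change side by side or one after the other? Where on the path does the transition state lie? How high is the barrier?

Two conventions go on the board now. On words, by bond order is meant the Wiberg bond order in the IAO basis. On energies, what follows is electronic energy at B3LYP-D3(BJ)/def2-SVP in the gas phase wherever nothing else is named, with each barrier counted from the complex of the two partners.

We begin at the start of the stretch and look at the two gaps between the partners, from C7 to C5 and from C1 to C9. The calculation finds that at 1% of the stretch of the path in which the bonds change the electronic energy at B3LYP-D3(BJ)/def2-SVP in the gas phase is 4.2 kcal/mol above the complex of the two partners, with C7-C5 at 2.54 Å (bond order 0.09), C1-C9 at 2.90 Å (0.04).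

Next we walk along to the top of the profile and look at the same two contacts again, length beside length and bond order beside bond order. There, at 41% of that stretch the energy is 15.6 kcal/mol, with C7-C5 at 1.87 Å (bond order 0.58), C1-C9 at 2.66 Å (0.18). As for its position, the transition state comes at 41% of the stretch of the path in which the bonds change.

Now the height. For the path itself we have a barrier of 15.6 kcal/mol in electronic energy above the complex of the two partners at B3LYP-D3(BJ)/def2-SVP in the gas phase. A single-point energy on the same geometries yields a barrier of 18.4 kcal/mol in electronic energy above the complex of the two partners at ωB97M-V/def2-TZVP//B3LYP-D3(BJ)/def2-SVP in the gas phase.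

That leaves the question of sequence between the bromine-bearing end and the hydrogen-bearing end of the furan. Followed from one end of the profile to the other, along the path C7-C5 changes before C1-C9.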